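`C[C:5]#[N+:9][C-:7](c1ccc(Br)cc1)[CH:1]=[CH2:4]`

Which bonds have to be made and broken between C4, C1, C7, N9 and C5 in `C[C:5]#[N+:9][C-:7](c1ccc(Br)cc1)[CH:1]=[CH2:4]>>C[C:5]1=[N:9][C:7](c2ccc(Br)cc2)=[CH:1][CH2:4]1`? As drawn, from left to right, this step is a 1,5-electrocyclisation of a C-vinyl nitrile ylide.

What does the reactant hold? In `[CH2:4]=[CH:1][C-:7]([N+:9]#[C:5]C)c1ccc(Br)cc1` the atoms C4, C1, C7, N9 and C5 run in a row as an open chain. C7 carries a formal negative charge and N9 a formal positive charge, and the molecule is neutral overall.

What stands on these atoms? C4 is a methylene end with two hydrogens, doubly bonded to C1, which bears one hydrogen. C7 bears the para-bromophenyl group and no hydrogen. C5 bears a methyl group and is triply bonded to N9.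

Which bond is made? One bond forms: C5-C4, between the two ends of the chain. No bond breaks as drawn, and the remaining changes are changes of order.

Which orders change? C1-C4 drops to a single bond. C7-C1 rises to a double bond. C5-N9 is a triple bond in the reactant and a double bond in the product. C7-N9 is drawn as a single bond on both sides of the reaction.

What is new in the product? `C[C:5]1=[N:9][C:7](c2ccc(Br)cc2)=[CH:1][CH2:4]1` holds a five-membered ring with N9 as its one nitrogen atom, and both formal charges are gone. C4 is now a ring methylene between C1 and C5. The methyl group stands on C5 and the para-bromophenyl group on C7, both now ring atoms.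

Geometries from B3LYP-D3(BJ)/def2-SVP; on them electronic energies in the gas phase, barriers from the reactant at its lowest located minimum. From M06-2X/def2-TZVP to ωB97M-V/def2-TZVP this step's barrier goes from 11.5 kcal/mol to 8.9 kcal/mol: by -2.6 kcal/mol. Among the 65 steps of its class computed alike the median move is -2.8 kcal/mol; between -3.2 kcal/mol and -2.6 kcal/mol lie eight of ten: this step lies at the upper edge of that span. A next step of this class computed alike: its barrier at M06-2X/def2-TZVP plus the class's median, give or take 0.4 kcal/mol, is what to expect at ωB97M-V/def2-TZVP: it held in eight of ten or more of these steps. This step's own sum, 8.7 kcal/mol, misses its barrier at ωB97M-V/def2-TZVP by 0.2 kcal/mol: within the allowance; with nothing added the two barriers lie 2.6 kcal/mol apart; this step is itself among the 65 steps counted.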